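`C/[CH:2]=[N+:6](/C)[O-:9].NC(=O)[CH:8]=[CH2:7]>>C[C@@H:2]1[N:6](C)[O:9][CH2:7][C@@H:8]1C(N)=O`

`C/[N+:6]([O-:9])=[CH:2]/C1CC1.NC(=O)[CH:8]=[CH2:7]>>C[N:6]1[O:9][CH2:7][C@H:8](C(N)=O)[C@@H:2]1C1CC1`

Read from left to right, both reactions drawn here are of one class: each is a 1,3-dipolar cycloaddition of a nitrone to an alkene.

In both reactions the alkene partner is acrylamide: C8 carries the carbamoyl group and C7 is the bare methylene end. The core of the nitrone is also common to both. C2 is double-bonded to N6, and N6 carries a formal positive charge, a methyl group and O9, which holds the formal negative charge. C2 also bears one hydrogen. Two bonds form in each reaction, C2-C8 and O9-C7, and none breaks. C2-N6 drops to a single bond, C8-C7 drops to a single bond, and the product has no formal charges on N6 and O9. The one group that is changed sits on C2, an atom that gains a bond. The methyl member has a methyl group there; the cyclopropyl member has a cyclopropyl group, a three-membered carbon ring joined to C2 through one of its carbons. The products are isoxazolidines, five-membered rings made up of O9, N6, C2, C8 and C7. Each ring keeps the methyl group on N6, the carbamoyl group on C8 and the varied group on C2.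

The level B3LYP-D3(BJ)/def2-SVP and the gas phase apply to every barrier here; at 1.0 kcal/mol or less a gap counts as too close to call; for either member a barrier is the height above the separated molecules; each structure is optimised at B3LYP-D3(BJ)/def2-SVP, and the harmonic frequencies are computed on it at the same level; a free energy here means 298.15 K and an ideal gas at 1 atm for every molecule; two freely moving molecules have become one body at the saddle point, which trades translation and rotation for vibration, and the free energy counts this trade where the electronic energy does not. Each member's transition state is the exo one; the endo paths are not compared here.

In electronic energy, the methyl member has a barrier of 7.4 kcal/mol and the cyclopropyl member one of 6.2 kcal/mol: the cyclopropyl member has the lower barrier, by 1.2 kcal/mol.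

The methyl member comes to a barrier of 23.1 kcal/mol in free energy, the cyclopropyl member to one of 22.0 kcal/mol; the cyclopropyl member's is the lower by 1.1 kcal/mol.

The change from electronic energy to free energy moves the methyl member's barrier by +15.7 kcal/mol and the cyclopropyl member's by +15.8 kcal/mol; the gap, the cyclopropyl member's barrier less the methyl member's, goes from -1.2 kcal/mol to -1.1 kcal/mol: a move of 0.1 kcal/mol.

Over 211 counted pairs, made of 286 reactions of this class, a single barrier moves by a median of 14.6 kcal/mol, the gap of a pair by a median of 0.5 kcal/mol, signs left aside; eight of ten gaps stay within 0.8 kcal/mol; counted over the 136 pairs whose gap is called in electronic energy: the same order in free energy in 116, the other order in none, too close to call in 20; this pair is among those counted.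

If a further pair of this class is in question, the gap in electronic energy carries over to free energy as it is, within 0.8 kcal/mol in eight cases of ten; a single barrier is another matter: its median move, 14.6 kcal/mol, is at least twice the gap's, 0.5 kcal/mol; what is counted is what the change of the kind of energy does to a pair's gap, not the error of the harmonic treatment.

The gap of this pair moves by 0.1 kcal/mol, which lies within the 0.8 kcal/mol that covers eight cases of ten; the pair's order holds: the cyclopropyl member has the lower barrier in electronic energy and in free energy.

How often such an estimate holds was counted on some computed cases of the class; for further cases it may hold less often.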